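The ring of atoms in which the bonds change is what to find in this reaction: `CCC(=O)[C@@H:4]([CH:7]=[CH2:8])[O:2][C:1]#[N:9]>>CCC(=O)/[CH:4]=[CH:7]/[CH2:8][N:9]=[C:1]=[O:2]`. At the transition state six reacting atoms make it up: N9, C1, O2, C4, C7 and C8, in that sequence, with N9 closing back on C8. In that transition state the ketone carbonyl group is s-cis to the forming C4-C7 double bond.

What do these atoms hold in the reactant? C4 is a stereocentre with one hydrogen, and its other three neighbours are O2, the vinyl carbon C7 and the ketone carbonyl carbon. O2 links C4 to C1, the carbon of the cyano group, and C1 has a triple bond to N9. C7 has a double bond to the terminal methylene carbon C8.

Which bonds change at them? N9-C8 forms and O2-C4 breaks: these are the one bond made and the one bond lost. C1-O2 rises to a double bond. C4-C7 rises to a double bond. C7-C8 drops to a single bond. N9-C1 drops to a double bond.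

What stands at the end? The product is an isocyanate, an isomer of the reactant, since no atom leaves the molecule. The three-carbon unit C4, C7, C8 is attached through O2 in the reactant and through N9 in the product, at its other end. C1 has double bonds to both N9 and O2. C4 is now an alkene carbon, its stereocentre is gone, and the new alkene is drawn trans, joined directly to the ketone carbonyl. The ketone and its ethyl group stay attached to C4 on both sides of the arrow.

How high is the barrier of this step?

Each number in a solvent rests on single points at the gas-phase geometries, in electronic energy at B3LYP-D3(BJ)/def2-SVP, and is set against the gas phase; the barrier is counted from the minimum at the reactant end of the path; up to 0.5 kcal/mol counts as about the same. The calculation gives a barrier of 11.4 kcal/mol in the gas phase. For acetonitrile, the conductor-like model lowers the barrier by 0.5 kcal/mol; SMD lowers it by 1.2 kcal/mol: the first counts as about the same as in the gas phase. For toluene, the conductor-like model lowers the barrier by 0.2 kcal/mol; SMD lowers it by 0.9 kcal/mol: the first counts as about the same as in the gas phase. Between the two solvents in the conductor-like model the barrier differs by 0.3 kcal/mol, which counts as about the same.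

What of the charges on the atoms that react? The charges are IAO charges. The labelled atoms are N9, C1, O2, C4, C7 and C8 as drawn, and at them N9-C8 forms, O2-C4 breaks, C1-O2 and C4-C7 each rise to a double bond, N9-C1 drops to a double bond and C7-C8 drops to a single bond. Signs aside, the labelled atoms bear about as much charge at the transition state as at the reactant end of the path. In every 100 steps computed alike whose labelled atoms bear about as much charge, signs aside, at the transition state, acetonitrile in the conductor-like model lowers the barrier in 51, raises it in 16 and leaves it about the same in 33: this step belongs to the 33 with about the same barrier; in SMD acetonitrile lowers this step's barrier.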